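`[H]/N=[N:2]\[C:3](=O)[O:5][CH3:9]`

The bonds change within a ring of four atoms at the saddle point: N2, C3, O5 and C9. In the reactant `[H]/N=[N:2]\[C:3](=O)[O:5][CH3:9]` three sides of this ring are already bonds. N2 is joined to the carbonyl carbon C3, C3 to the ester oxygen O5, and O5 to the methyl carbon C9. The fourth side, between C9 and N2, is open. The products are `[H]/N=[N:2]/[CH3:9]` and `O=[C:3]=[O:5]`. Reading one side against the other names the events: C9-N2 forms, C9-O5 breaks, C3-N2 breaks. C3-O5 rises to a double bond, and C3 leaves as the carbon of carbon dioxide. The methyl group thus passes from oxygen to nitrogen in the same step in which carbon dioxide is released.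

The saddle point and the minima on both sides of it were optimised at B3LYP-D3(BJ)/def2-SVP, and every other level enters as a single point on those structures. Two questions are open. How high is the barrier for this methyl shift? And how does that number depend on the level at which the energy is evaluated? A convention comes before any energy: barriers are counted from the minimum at the reactant end of the path; unless something else is named they are given in electronic energy, in the gas phase, at B3LYP-D3(BJ)/def2-SVP.

The shifts come before the barriers, with the level of the geometry as reference. The dispersion term is left out to begin with: set against B3LYP-D3(BJ)/def2-SVP, B3LYP/def2-SVP//B3LYP-D3(BJ)/def2-SVP moves the barrier, counted from the minimum at the reactant end of the path, by 0.6 kcal/mol, which counts as about the same, both in electronic energy in the gas phase. Next comes a different functional with a different basis set: set against B3LYP-D3(BJ)/def2-SVP, M06-2X/def2-TZVP//B3LYP-D3(BJ)/def2-SVP raises the barrier, counted from the minimum at the reactant end of the path, by 8.1 kcal/mol, both in electronic energy in the gas phase. For the third of the other levels, set against B3LYP-D3(BJ)/def2-SVP, ωB97M-V/def2-TZVP//B3LYP-D3(BJ)/def2-SVP raises the barrier, counted from the minimum at the reactant end of the path, by 4.7 kcal/mol, both in electronic energy in the gas phase.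

The barriers themselves stand in the same order of levels: keeping the structures of the saddle point and of the minima on both sides as B3LYP-D3(BJ)/def2-SVP gave them, the barrier in electronic energy above the minimum at the reactant end of the path in the gas phase is 49.1 kcal/mol at B3LYP-D3(BJ)/def2-SVP, 49.7 kcal/mol at B3LYP/def2-SVP, 57.2 kcal/mol at M06-2X/def2-TZVP and 53.8 kcal/mol at ωB97M-V/def2-TZVP.

What does the step release between its two end points? At the level of the geometry the calculation finds a -26.5 kcal/mol reaction energy in electronic energy between the minima at the two ends of the path at B3LYP-D3(BJ)/def2-SVP in the gas phase. The single points yield a -27.1 kcal/mol reaction energy in electronic energy between the minima at the two ends of the path at B3LYP/def2-SVP//B3LYP-D3(BJ)/def2-SVP in the gas phase, then a -26.0 kcal/mol reaction energy in electronic energy between the minima at the two ends of the path at M06-2X/def2-TZVP//B3LYP-D3(BJ)/def2-SVP in the gas phase. The remaining level has a -26.9 kcal/mol reaction energy in electronic energy between the minima at the two ends of the path at ωB97M-V/def2-TZVP//B3LYP-D3(BJ)/def2-SVP in the gas phase.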